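What the forecaster could see was the drawn reactant `C[Si](C)(C)[C:8]([S:4][CH2:3][CH:5]=[CH2:2])=[CH2:6]`, the drawn product `C[Si](C)(C)[C:8](=[S:4])[CH2:6][CH2:2][CH:5]=[CH2:3]`, the list of bonds that change and the method to be used. What it could not see was any energy, any length or any bond order of the optimised structures. The case therefore allows an item-by-item comparison of a structure-based estimate with the calculation, and nothing beyond that.

The drawn structures fix the connectivity. In the reactant, S4 links the allylic methylene C3 to C8, and C8 carries the trimethylsilyl group and a double bond to the methylene C6. On the allyl side C3 is joined to C5, and C5 is doubly bonded to the terminal carbon C2. In the product, C6-C2 is a new bond and S4-C3 is lost. C8-S4 rises to a double bond, C3-C5 rises to a double bond, C6-C8 drops to a single bond and C5-C2 drops to a single bond. The six reacting atoms C6, C8, S4, C3, C5 and C2 form a ring at the transition state, and the path treated is the boat.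

The forecaster reasoned that this would be a pericyclic shift through one transition state with bond making and bond breaking going on side by side. It reasoned that bonds to sulfur are long and soft, so that the breaking bond should be clearly stretched at the saddle point. The new carbon-carbon bond was expected to be long and only partly made there. The forecaster concluded that the transition state should lie about midway along the path, since it thought neither bond would be close to its final state. For the barrier, the forecaster argued that the boat arrangement would suffer from eclipsing of the two three-atom fragments and from repulsion, which it mistakenly placed between their ends rather than between their central atoms C5 and C8, and that this should cost some energy relative to a chair. The silyl group was expected to change the barrier only slightly. The forecaster assumed a thioether starting point plus this boat penalty when it settled on its barrier.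

The geometry comes before the energy. The forming bond ends as C6-C2 at 1.54 Å at the product end of the path, and the optimised saddle point has C6-C2 at 2.18 Å at the transition state. On this distance, the forecast of 2.30 Å for C6-C2 was 0.12 Å too long, which counts as a hit. The breaking bond starts as S4-C3 at 1.84 Å at the reactant end of the path, and the same saddle point shows S4-C3 at 2.46 Å at the transition state. The forecast of 2.40 Å for S4-C3 was 0.06 Å too short, which counts as a hit. The structure is characterised by a single imaginary frequency of 389i cm-1.

The next question is one for bond orders. The convention is that bond orders are Wiberg bond orders in the IAO basis and charges are IAO charges, at B3LYP-D3(BJ)/def2-SVP. In the calculation C6-C2 stands at 41% of its change in bond order at the transition state, while S4-C3 stands at 61% of its change in bond order. For the pair, the two forming and breaking bonds have made 51% of their change in bond order on average. The four bonds of the ring that only change their order give a bond order of 1.41 for C8-S4, a bond order of 1.51 for C3-C5 and a bond order of 1.48 for C6-C8, and beside them a bond order of 1.43 for C5-C2. As to where the saddle point lies on the path, the blind forecast that the transition state would be central holds: the saddle point is central.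

There remains the height of the barrier. The convention for energies is this: unless something else is named, an energy here is an electronic energy with zero-point energy at ωB97M-V/def2-TZVP on geometries from B3LYP-D3(BJ)/def2-SVP in the gas phase, and a barrier is counted from the reactant at its lowest located minimum. The two sides of the reaction are separated by a 0.9 kcal/mol reaction energy in electronic energy with zero-point energy between the separate, relaxed molecules of the two sides at ωB97M-V/def2-TZVP//B3LYP-D3(BJ)/def2-SVP in the gas phase. For the boat path the computed result is a barrier in electronic energy with zero-point energy above the reactant at its lowest located minimum at ωB97M-V/def2-TZVP//B3LYP-D3(BJ)/def2-SVP in the gas phase that comes to 32.7 kcal/mol. Set against that value, the blind forecast of 34.0 kcal/mol for the barrier in electronic energy with zero-point energy above the reactant at its lowest located minimum at ωB97M-V/def2-TZVP//B3LYP-D3(BJ)/def2-SVP in the gas phase was 1.3 kcal/mol too high, which counts as a hit.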